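Start with what is drawn. The diazo compound `CC(=O)[CH:3]=[N+:5]=[N-:1]` has an acetyl group on C3, which is double-bonded to N5, and N5 carries the terminal N1. The alkene `[CH2:2]=[C:6](C)OCC` has an ethoxy group and a methyl group on C6, while C2 is a plain methylene end. In the product `CCO[C@:6]1(C)[CH2:2][N:1]=[N:5][C@H:3]1C(C)=O` these five atoms make up a ring. Two bonds form, C3-C6 and N1-C2. C6 ends up with four non-hydrogen neighbours, and C6-C2 and C3-N5 each drop to a single bond.

How high would the climb be? The forecaster reasoned that the acetyl group pulls electron density out of the diazo unit and that the enol ether should be a willing partner for it. It reasoned that N1 and C2 would be the natural first contact, and that C3 and C6 would also pair up comfortably. Against this, the forecaster thought that building the fully substituted centre at C6 would cost something, and that the enol ether would have to give up the conjugation between its oxygen and the alkene. For the reaction energy, the forecaster argued that trading two pi bonds for two sigma bonds should release plenty of energy. It expected this release to be tempered by lost conjugation on both partners and by the demands of the new ring.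

Before any energy, the convention: the level is ωB97M-V/def2-TZVP//B3LYP-D3(BJ)/def2-SVP in the gas phase and the energies are given in electronic energy, unless something else is named; a barrier is counted from the separated molecules. For the saddle point, with its ring of five reacting atoms and the acetyl carbonyl s-trans to the C3-N5 bond, the calculation gives a 25.7 kcal/mol barrier in electronic energy above the separated molecules at ωB97M-V/def2-TZVP//B3LYP-D3(BJ)/def2-SVP in the gas phase. The blind forecast of 17.0 kcal/mol for the barrier in electronic energy above the separated molecules at ωB97M-V/def2-TZVP//B3LYP-D3(BJ)/def2-SVP in the gas phase came out 8.7 kcal/mol too low. The overall change is a reaction energy in electronic energy between the separate, relaxed molecules of the two sides at ωB97M-V/def2-TZVP//B3LYP-D3(BJ)/def2-SVP in the gas phase that comes to -24.3 kcal/mol. On that quantity, the blind forecast of -29.0 kcal/mol for the reaction energy in electronic energy between the separate, relaxed molecules of the two sides at ωB97M-V/def2-TZVP//B3LYP-D3(BJ)/def2-SVP in the gas phase came out 4.7 kcal/mol too low.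

That barrier is one of several numbers for the same saddle point. The two partners can also settle into a complex, and starting there one finds a 28.3 kcal/mol barrier in electronic energy above the complex of the two partners at ωB97M-V/def2-TZVP//B3LYP-D3(BJ)/def2-SVP in the gas phase. At the geometry's own level, counted from the complex of the two partners the barrier in electronic energy at B3LYP-D3(BJ)/def2-SVP in the gas phase is 5.4 kcal/mol higher than counted from the separated molecules. The depth of the complex is no sharp number here: in a double-zeta basis close partners borrow each other's basis functions, and that lowers both the complex and the transition state by a few kcal/mol against the separated molecules.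

The other thing to vary is the level, with the geometries kept fixed. Side by side, on the geometries optimised at B3LYP-D3(BJ)/def2-SVP, the saddle point's and those of the minima on both sides, the barrier in electronic energy above the separated molecules in the gas phase comes to 19.7 kcal/mol at B3LYP-D3(BJ)/def2-SVP, 27.1 kcal/mol at B3LYP/6-31G(d), 27.4 kcal/mol at M06-2X/def2-TZVP, 19.6 kcal/mol at PBE0-D3(BJ)/def2-SVP and 25.7 kcal/mol at ωB97M-V/def2-TZVP. As for the shifts, going from B3LYP-D3(BJ)/def2-SVP to B3LYP/6-31G(d)//B3LYP-D3(BJ)/def2-SVP, in electronic energy in the gas phase, raises the barrier, counted from the separated molecules, by 7.4 kcal/mol. Likewise, going from B3LYP-D3(BJ)/def2-SVP to M06-2X/def2-TZVP//B3LYP-D3(BJ)/def2-SVP, in electronic energy in the gas phase, raises the barrier, counted from the separated molecules, by 7.7 kcal/mol. Finally, going from B3LYP-D3(BJ)/def2-SVP to PBE0-D3(BJ)/def2-SVP//B3LYP-D3(BJ)/def2-SVP, in electronic energy in the gas phase, moves the barrier, counted from the separated molecules, by 0.1 kcal/mol, which counts as about the same.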